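The question is how far along its path the saddle point of the step `Cc1ccc([NH2+:9][BH3-:4])cc1.[CH2:7]=[O:1]>>Cc1ccc([NH:9][BH2:4])cc1.[CH3:7][OH:1]` lies, and where that stands among the steps of its class.

The bonds to be made are H9-O1 and H4-C7, and the bonds to be broken are H9-N9 and B4-H4. H9 passes from N9 to O1, and H4 passes from B4 to C7. C7-O1 drops to a single bond. B4 and N9 remain bonded to each other in the product.

The two reactants are `[BH3-][NH2+]c1ccc(C)cc1` and `C=O`, and the two products are `BNc1ccc(C)cc1` and `CO`. As drawn, from left to right, this step is a transfer of two hydrogens from an amine borane to a carbonyl group.

Take the amine borane. N9 is drawn with a formal positive charge and B4 with a formal negative charge. N9 carries H9, a second hydrogen, B4 and a benzene ring, and that ring has a methyl group para to N9. B4 carries H4, two further hydrogens and N9. The two hydrogens that move therefore start on neighbouring atoms, one on the nitrogen and one on the boron.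

The other reactant is formaldehyde. Its carbon, C7, carries two hydrogens and is double-bonded to O1, and O1 carries nothing else. The two hydrogens therefore arrive on neighbouring atoms as well: H4 on the carbon and H9 on the oxygen.

On the product side, N9 keeps the ring, its second hydrogen and B4, while B4 keeps its two further hydrogens. Both atoms are now drawn as neutral. C7 has become the carbon of methanol and carries three hydrogens, one of them the former H4. O1 is now the hydroxyl oxygen of methanol and carries the former H9. The aryl ring and its methyl group appear unchanged on the product side, attached to N9 as in the reactant.

At B3LYP-D3(BJ)/def2-SVP in the gas phase: electronic energies, counted from the complex of the two partners; a bond's progress is the share made of its change in Wiberg bond order between the path's two ends. This step's barrier is 6.8 kcal/mol and its reaction energy -23.9 kcal/mol. The saddle point in numbers: H9-O1 1.41 Å (bond order 0.25), H4-C7 1.41 Å (bond order 0.41), H9-N9 1.12 Å (bond order 0.63) and B4-H4 1.36 Å (bond order 0.54). There the four forming and breaking bonds have come 34% of their way on the mean; in its class, 166 steps computed alike, the median is 38% and eight of ten lie between 34% and 40%: this step lies at the lower edge of that span, within a point of its end. Of these steps the half with a reaction energy of -16.4 kcal/mol or under has its saddle points at a median of 36%, the other half at 39%: in this class the bonds have come less far at the saddle points of the more downhill steps; this step is of the more downhill half. Three classes computed alike, in the order of their median reaction energies, each with that median and with the median of how far the bonds have come at its saddle points: 95 steps of the kind a 1,5-electrocyclisation of a C-vinyl azomethine ylide: -40.9 kcal/mol, 31%; this step's own class, 166 steps: -16.4 kcal/mol, 38%; 193 steps of the kind a loss of carbon monoxide from a pyrrole-2,3-dione to an imidoylketene: +37.8 kcal/mol, 74%. In this step's class the bonds have come within 4 points of the class's median in eight of ten or more of the steps: so much to allow for on a next step of the class; less far the more downhill that next step is. At the more reliable ωB97M-V/def2-TZVP the median reaction energy for the loss of carbon monoxide from a pyrrole-2,3-dione to an imidoylketene would be about +29 kcal/mol in place of +37.8 kcal/mol.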